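Start with what the forecaster could see, and what not. It could see the drawn molecule `NCC=O`, an amino group on a methylene carbon that carries an aldehyde group, and it could see the three fragments that leave: `[C-]#[O+]`, `C=N` and `[H][H]`. It was told which bonds change, and at what level and in what medium the answer would be counted. It saw none of the calculated energies, lengths or bond orders.

Read the labelled reaction with me: `[CH:8](=[O:5])[CH2:2][NH2:6]>>[O+:5]#[C-:8].[NH:6]=[CH2:2].[H][H]`. C8-H8 breaks, N6-H6 breaks, C2-C8 breaks, and H6-H8 forms. Trace the reacting atoms H6, N6, C2, C8 and H8 and you have a ring of five atoms at the transition state.

How did the forecaster get from there to a barrier? The forecaster reasoned that pushing two hydrogens out of a closed-shell molecule should be costly. It reasoned that the carbon-carbon bond would have to give way in the same event, so three strong bonds would be lost against one gained. The forecaster thought the nitrogen lone pair should ease the cost by supporting C2 as the carbon-carbon bond lengthens. It also thought that a proton-like H6 meeting a hydride-like H8 should help the transfer. Even with that help, the climb was expected to stay steep.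

And the geometry? The forecaster expected the aldehyde bond to H8 to be clearly stretched at the saddle point. The new contact between the two hydrogens was expected to be close to made, though still longer than in the free molecule. The forecaster judged that breaking and making would both stand near the middle of their course, so the transition state should be central.

Now the calculation, beginning with geometry. Take the new bond between the hydrogens. The optimised saddle point has an H6-H8 distance of 0.95 Å at the transition state, and the fragment that leaves ends with an H6-H8 distance of 0.76 Å at the product end of the path. The blind forecast of 1.00 Å for H6-H8 at the transition state was 0.05 Å too long, which counts as a hit.

What about the aldehyde hydrogen's old bond? You begin from a C8-H8 distance of 1.13 Å at the reactant end of the path, and at the top of the path the structure shows a C8-H8 distance of 1.67 Å at the transition state. For this second length, the forecast of 1.50 Å for C8-H8 was 0.17 Å too short.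

The other two breaking bonds had no length attached to them beforehand, but you want them for a complete view of the ring. The amine bond goes from an N6-H6 distance of 1.02 Å at the reactant end of the path to an N6-H6 distance of 1.37 Å at the transition state. The carbon-carbon bond goes from a C2-C8 distance of 1.52 Å at the reactant end of the path to a C2-C8 distance of 2.16 Å at the transition state. The saddle point carries a single imaginary frequency of 1137i cm-1. Which stretch carries that motion? In the calculation, of the stretching of the four forming and breaking bonds in the imaginary mode, N6-H6 makes up 42%, while of the stretching of the four forming and breaking bonds in the imaginary mode, C2-C8 makes up 1%.

How far along is each bond? A word on definitions comes before the answer: bond orders are Wiberg bond orders in the IAO basis and charges are IAO charges, at B3LYP-D3(BJ)/def2-SVP. For the new bond, H6-H8 stands at 50% of its change in bond order at the transition state. For the aldehyde bond, C8-H8 stands at 66% of its change in bond order. Continuing round the ring, N6-H6 stands at 57% of its change in bond order, and C2-C8 stands at 63% of its change in bond order. Over the whole set, on average the four forming and breaking bonds stand at 59% of their change in bond order. As to where that puts the saddle point, the blind forecast that the transition state would be central holds: the transition state is central.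

That leaves the energy. You need the convention once: what follows is electronic energy at ωB97M-V/def2-TZVP on geometries from B3LYP-D3(BJ)/def2-SVP in the gas phase wherever nothing else is named, with each barrier counted from the minimum at the reactant end of the path. The fragments come out with a reaction energy of 32.2 kcal/mol in electronic energy between the minima at the two ends of the path at ωB97M-V/def2-TZVP//B3LYP-D3(BJ)/def2-SVP in the gas phase. How high is the top? The computed profile has a barrier in electronic energy above the minimum at the reactant end of the path at ωB97M-V/def2-TZVP//B3LYP-D3(BJ)/def2-SVP in the gas phase that comes to 71.6 kcal/mol. On that height, the blind forecast of 70.0 kcal/mol for the barrier in electronic energy above the minimum at the reactant end of the path at ωB97M-V/def2-TZVP//B3LYP-D3(BJ)/def2-SVP in the gas phase was 1.6 kcal/mol too low, which counts as a hit.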